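Look first at what sits on the reacting atoms in this drawing: `[CH3:6][OH:7].COC(=O)C[N:5]=[C:2](C)C>>[CH2:6]=[O:7].COC(=O)C[NH:5][CH:2](C)C`. The step drawn here, read from left to right, is an uncatalysed transfer of two hydrogens from an alcohol to an imine.

The alcohol is methanol, `[CH3:6][OH:7]`. Its carbon, C6, bears O7 and three hydrogens, one of them named H6, and O7 bears H7. The imine is `COC(=O)C[N:5]=[C:2](C)C`, which a synthetic chemist reads as the imine of acetone with glycine methyl ester. C2 bears two methyl groups and carries no hydrogen. N5 has a double bond to C2 and a single bond to a methylene carbon, and that methylene carbon is attached to the carbonyl carbon of the methyl ester. The ester group therefore sits one carbon away from N5 and is outside the set of reacting atoms.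

Setting the two sides of the drawing against each other gives the list of changes. On the methanol side, O7-H7 breaks and H6-C6 breaks. On the imine side, H7-N5 forms and H6-C2 forms. So the hydrogen taken from oxygen goes to nitrogen, and the hydrogen taken from carbon goes to carbon. C6-O7 rises to a double bond, and C2-N5 drops to a single bond. C6 and C2 stay unconnected, as do O7 and N5, so two molecules go in and two come out.

The products are formaldehyde, `[CH2:6]=[O:7]`, with a new double bond between C6 and O7, and the amine `COC(=O)C[NH:5][CH:2](C)C`, where N5 now bears the former H7 and C2 now bears the former H6 along with its two methyl groups.

The geometries come from B3LYP-D3(BJ)/def2-SVP; the barriers, electronic energies in the gas phase, count from the separated molecules. The barrier of this step: 28.9 kcal/mol at M06-2X/def2-TZVP; 28.8 kcal/mol at ωB97M-V/def2-TZVP; the move, -0.1 kcal/mol. Its class, 62 steps computed alike, has a median of -0.2 kcal/mol for that change, with eight of ten from -0.7 kcal/mol to +0.1 kcal/mol: this step lies inside that span. A small median move, -0.2 kcal/mol: what counts on a next step of this class computed alike is the allowance, 0.5 kcal/mol around the barrier at M06-2X/def2-TZVP with the median added: it held in eight of ten or more of these steps. For this step the sum is 28.7 kcal/mol and the barrier at ωB97M-V/def2-TZVP 28.8 kcal/mol: 0.1 kcal/mol apart, within the allowance; without the median added the miss is 0.1 kcal/mol; this step is itself among the 62 steps counted.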